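In `C[B:5](C)[CH2:9][C:6](c1ccccc1)=[O:7]>>C[B:5](C)[O:7][C:6](c1ccccc1)=[CH2:9]`, the bond to be made is B5-O7 and the bond to be broken is B5-C9. As drawn, from left to right, this step is a 1,3-shift of boron from carbon to oxygen in an alpha-boryl ketone. The reactant, `C[B:5](C)[CH2:9][C:6](=[O:7])c1ccccc1`, is a ketone whose carbonyl carbon C6 has three bonded neighbours: the oxygen O7 through a double bond, a phenyl ring through a single bond, and the methylene carbon C9, also through a single bond. C9 bears two hydrogens and links C6 to boron. B5 has three single bonds, two to methyl groups and one to C9, and is three-coordinate as drawn. O7 is bonded to C6 alone. The four reacting atoms run as an open chain from B5 through C9 and C6 to O7, and no atom carries a formal charge. Two further bonds change in the same step: C9-C6 rises to a double bond, and C6-O7 drops to a single bond. The two methyl groups remain on B5, the phenyl ring remains on C6, and the two hydrogens remain on C9. The product, `[CH2:9]=[C:6]([O:7][B:5](C)C)c1ccccc1`, has a new B5-O7 bond and a new double bond between C9 and C6. B5 now bears two methyl groups and O7, while O7 links boron to C6. C9 is now a terminal methylene end, and its alkene partner C6 bears the phenyl ring and O7. Boron remains three-coordinate, and the product also has no formal charge. On geometries from B3LYP-D3(BJ)/def2-SVP throughout: electronic energies in the gas phase, with barriers from the reactant at its lowest located minimum. +1.6 kcal/mol: by so much this step's barrier moves from B3LYP-D3(BJ)/def2-SVP, 8.9 kcal/mol, to B3LYP-D3(BJ)/def2-TZVP, 10.5 kcal/mol. For that change the class's median is +1.4 kcal/mol over 50 steps computed alike; eight of ten lie between +0.7 kcal/mol and +1.7 kcal/mol; this step lies inside that span. Add the class's median to a barrier at B3LYP-D3(BJ)/def2-SVP: in eight of ten or more of these steps the sum lay within 0.7 kcal/mol of the barrier at B3LYP-D3(BJ)/def2-TZVP; on a next step of the class allow for as much. This step's own sum, 10.3 kcal/mol, misses its barrier at B3LYP-D3(BJ)/def2-TZVP by 0.2 kcal/mol: within the allowance; taken as it is, the barrier at B3LYP-D3(BJ)/def2-SVP misses that at B3LYP-D3(BJ)/def2-TZVP by 1.6 kcal/mol; this step is itself among the 50 steps counted.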